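The diazo compound `CC(=O)[C:4](C)=[N+:5]=[N-:3]` carries two groups on its carbon C4: a methyl group and an acetyl group, whose carbonyl carbon is bonded directly to C4. C4 is also doubly bonded to N5, the central nitrogen of the diazo unit, which bears the formal positive charge. N5 is doubly bonded to the terminal nitrogen N3, which bears the formal negative charge. The imine `C/[N:9]=[CH:7]/CC(F)(F)F` holds a double bond between C7 and N9. N9 carries a methyl group, and C7 carries one hydrogen and a methylene group that bears the trifluoromethyl group.

The whole step, with labels on the reacting atoms, is `CC(=O)[C:4](C)=[N+:5]=[N-:3].C/[N:9]=[CH:7]/CC(F)(F)F>>CC(=O)[C@@:4]1(C)[N:5]=[N:3][N:9](C)[C@@H:7]1CC(F)(F)F`. As drawn, from left to right, this step is a 1,3-dipolar cycloaddition of a diazo compound to an imine. Two bonds form, C4-C7 and N3-N9. The product as drawn holds a ring of five atoms, in the sequence C4, N5, N3, N9, C7. C4-N5 and C7-N9 each drop to a single bond. In the product C4 has four neighbours: the methyl carbon, the acetyl carbon, N5 and C7. N9 has three: its methyl carbon, C7 and N3. No atom of the ring bears a formal charge.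

Two matters are open: where the transition state lies on the path, and how high it stands. The level is B3LYP-D3(BJ)/def2-SVP in the gas phase, the energies are given in electronic energy and a barrier is counted from the complex of the two partners, unless something else is named. The charges are IAO charges and the bond orders are of Wiberg's kind, in the IAO basis.

Where does the transition state lie? 45% of the stretch of the path in which the bonds change lies before the transition state. Judged by how far the bond changes have come, the transition state is early. The path runs in one stage.

How high is the barrier? The calculation gives a 30.1 kcal/mol barrier above the complex of the two partners, in electronic energy at B3LYP-D3(BJ)/def2-SVP in the gas phase. Beside it stands a 30.5 kcal/mol barrier above the complex of the two partners, in electronic energy at ωB97M-V/def2-TZVP//B3LYP-D3(BJ)/def2-SVP in the gas phase. In the transition state the reacting atoms form a ring of five atoms, and the arrangement is s-trans: the oxygen of the carbonyl group on C4 lies on the side of its bond to C4 away from the double bond C4-N5.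

The bonds to look at in this structure are C4-C7 and N3-N9. 45% into the stretch of the path in which the bonds change, the electronic energy at B3LYP-D3(BJ)/def2-SVP in the gas phase stands at 30.1 kcal/mol above the complex of the two partners; C4-C7 is 2.12 Å long (bond order 0.44), N3-N9 is 2.04 Å long (0.40). Then C4-C7 and N3-N9 are taken up once more. 76% into that stretch the energy stands at 14.8 kcal/mol; C4-C7 is 1.74 Å long (bond order 0.84), N3-N9 is 1.72 Å long (0.80). At 76% of that stretch the path is not yet at its end: the energy there lies 24.6 kcal/mol above the minimum at the product end of the path. The calculation puts the step at a -9.8 kcal/mol reaction energy between the minima at the two ends of the path, in electronic energy at B3LYP-D3(BJ)/def2-SVP in the gas phase.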